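Groups at the reacting atoms, straight off the drawing: `CC/[CH:8]=[N+:6](/C)[O-:1].N#CC[CH:3]=[CH2:2]>>CC[C@@H:8]1[N:6](C)[O:1][CH2:2][C@@H:3]1CC#N`. In `CC/[CH:8]=[N+:6](/C)[O-:1]`, C8 carries an ethyl group and one hydrogen and is double-bonded to N6. N6 carries a methyl group and O1, with a formal plus charge on N6 and a formal minus charge on O1. Those ethyl and methyl groups are the only carbon substituents on the stretch C8, N6, O1. In `N#CC[CH:3]=[CH2:2]`, C2 is a bare methylene end with two hydrogens, double-bonded to C3. C3 carries one hydrogen and a cyanomethyl group, which is a methylene joined to C3 with the cyano group on that methylene. So the cyano group stands one carbon away from C3, and its carbon-nitrogen triple bond appears unchanged in the product.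

As drawn, from left to right, this step is a 1,3-dipolar cycloaddition of a nitrone to an alkene.

Now the bonds, working from the atoms. The pairing as drawn is C8 with C3 and O1 with C2. So C8-C3 forms, and O1-C2 forms. Those are the two new bonds. C8-N6 drops to a single bond, and C3-C2 drops to a single bond. N6 and O1 remain joined, and the formal charges on them are gone in the product, `CC[C@@H:8]1[N:6](C)[O:1][CH2:2][C@@H:3]1CC#N`.

Walk round the product ring to keep the connectivity straight: O1, N6, C8, C3, C2, and back to O1. That is a saturated ring of five atoms, with one oxygen, one nitrogen and three carbons. Note the placement of the groups. The methyl group stays on N6, the ethyl group stays on C8, and the cyanomethyl group stays on C3, so the ethyl-bearing and cyanomethyl-bearing carbons are ring neighbours. The unsubstituted methylene C2 ends up between C3 and O1. C8 and C3 are both stereocentres in the product as drawn, each with one hydrogen left on it. The transition state of this step has the exo shape.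

A bond's progress is the share made of its change in Wiberg bond order from end to end of the path; the energies, electronic, in the gas phase, at B3LYP-D3(BJ)/def2-SVP, count from the complex of the two partners. The step has a barrier of 20.5 kcal/mol and a reaction energy of -17.2 kcal/mol. The saddle point has C8-C3 at 2.19 Å (bond order 0.40) and O1-C2 at 2.08 Å (bond order 0.39). At the saddle point the two forming bonds have come 41% of their way on the mean; its class, 415 steps computed alike, has a median of 39%, with eight of ten from 30% to 42%: this step lies at the upper edge of that span, within a point of its end. Halved at the median of their reaction energies, -20.9 kcal/mol, these steps show a median of 37% at the saddle points of the more downhill half and of 41% in the other half: in this class the bonds have come less far at the saddle points of the more downhill steps; this step is of the less downhill half. Its class beside two others computed alike, in the order of their median reaction energies; each gives that median and the median of how far the bonds have come at the saddle points: 274 steps of the kind a retro-Diels-Alder loss of dinitrogen from a 3,6-dihydropyridazine to a diene: -31.5 kcal/mol, 38%; this step's own class, 415 steps: -20.9 kcal/mol, 39%; 90 steps of the kind a retro-Diels-Alder loss of an alkyne from a 7-oxanorbornadiene to a furan: +11.2 kcal/mol, 60%. On a next step of this step's class allow for 9 points to either side of the class's median: eight of ten or more of its steps lie within that; less far the more downhill that next step is.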